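`C[C:4]1([OH:3])C(O)[CH2:1]1.N[CH:2]=[O:6]`

Which bonds have to be made and broken among C1, C2, C4, O3, O6 and H3 in `C[C:4]1([OH:3])C(O)[CH2:1]1.N[CH:2]=[O:6]>>C[C:4](C(O)[CH2:1][CH:2](N)[OH:6])=[O:3]`? The bonds that change in this step: a carbon-carbon bond forms, a hydrogen-oxygen bond forms, a carbon-carbon bond breaks, a hydrogen-oxygen bond breaks, a carbon-oxygen single bond becomes a double bond and a carbon-oxygen double bond becomes a single bond; the members of its class, steps that start from two molecules, drawn from a public data set and recomputed here, share this pattern. The sorting looks at the changing bonds and at which of them share an atom, at nothing beyond in the molecules; the members hold up to 10 non-hydrogen atoms.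

What are the two molecules? One molecule, `C[C:4]1([OH:3])[CH2:1]C1O`, is a cyclopropane with two hydroxyl groups. C4, one ring carbon, bears a methyl group and the hydroxyl oxygen O3, which carries H3. The neighbouring ring carbon bears the second hydroxyl group, and C1, the third ring carbon, is a methylene carbon. The other, `N[CH:2]=[O:6]`, is formamide: C2 bears one hydrogen and an amino group and is double-bonded to O6.

What becomes of the ring? C1-C4 breaks, and the three-membered ring opens at that bond. C2-C1 forms, joining the methylene carbon to the formamide carbon.

Where does H3 go? O3-H3 breaks and O6-H3 forms, which passes H3 from one oxygen to the other. C4-O3 rises to a double bond, and C2-O6 drops to a single bond. At the saddle point the reacting atoms form a ring of six atoms.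

What is new in the product? The product, `C[C:4](=[O:3])C(O)[CH2:1][CH:2](N)[OH:6]`, is an open chain with a ketone at C4 and, at C2, a carbon bearing both an amino group and a new hydroxyl group.

Gas phase, electronic energies, barriers from the separated molecules; the geometries come from B3LYP-D3(BJ)/def2-SVP. Between M06-2X/def2-TZVP and ωB97M-V/def2-TZVP this step's barrier moves by +0.4 kcal/mol: from 31.9 kcal/mol to 32.3 kcal/mol. Over 119 steps of the class, computed alike, that change has a median of +1.4 kcal/mol; its middle eight tenths run from -0.2 kcal/mol to +2.2 kcal/mol: this step lies inside that span. Here the allowance outweighs the class's median move, +1.4 kcal/mol; for a next step computed alike expect the barrier at ωB97M-V/def2-TZVP within 1.6 kcal/mol of its barrier at M06-2X/def2-TZVP plus the class's median: it held in eight of ten or more of these steps. With nothing added this step's barrier at M06-2X/def2-TZVP lies 0.4 kcal/mol from the one at ωB97M-V/def2-TZVP; the class's median brings it to 33.3 kcal/mol, which is 1.0 kcal/mol off: within the allowance; here the barrier at M06-2X/def2-TZVP taken as it is lies nearer than the sum. This step is itself among the 119 steps counted.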